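Look at the starting molecule with me, `O[NH:4]N[CH:2]=[CH2:8]`. What sits on the reacting atoms? N4 carries a hydroxyl group, the hydrogen H4 and a bond to the second nitrogen. That second nitrogen is joined to C2, and C2 is doubly bonded to the terminal methylene carbon C8. Now look at what comes out, `O[N-:4]/[NH+]=[CH:2]\[CH3:8]`. H4 has left nitrogen and sits on carbon. In the drawing, N4-H4 breaks and C8-H4 forms, which turns the methylene end into a methyl group. C2-C8 drops to a single bond, and the drawing places a double bond between C2 and the neighbouring nitrogen. What about formal charges? N4 is drawn with a negative charge and the nitrogen beside it with a positive one, while the starting molecule is drawn with no charges at all.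

You now have the step. How high is the saddle point that H4 has to cross on its way from N4 to C8? And how much does the answer depend on the level you quote? Before any energy we fix a convention: barriers are counted from the minimum at the reactant end of the path; unless something else is named they are given in electronic energy, in the gas phase, at B3LYP-D3(BJ)/def2-SVP.

The saddle point and the minima on both sides of it were optimised once, and every other level is a single point on those structures. Here is the whole set for the crossing: keeping the structures of the saddle point and of the minima on both sides as B3LYP-D3(BJ)/def2-SVP gave them, the barrier in electronic energy above the minimum at the reactant end of the path in the gas phase is 41.5 kcal/mol at B3LYP-D3(BJ)/def2-SVP, 41.8 kcal/mol at B3LYP/def2-SVP and 43.5 kcal/mol at ωB97M-V/def2-TZVP. What does the dispersion term contribute? For this hydrogen shift, at B3LYP-D3(BJ)/def2-SVP, in electronic energy, the D3(BJ) dispersion term moves the barrier, counted from the minimum at the reactant end of the path, by 0.3 kcal/mol, which counts as about the same. And the remaining level? For it, going from B3LYP-D3(BJ)/def2-SVP to ωB97M-V/def2-TZVP//B3LYP-D3(BJ)/def2-SVP, in electronic energy in the gas phase, raises the barrier, counted from the minimum at the reactant end of the path, by 2.0 kcal/mol.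

Where does the far end of the path lie? At the geometry's own level you get a 9.4 kcal/mol reaction energy in electronic energy between the minima at the two ends of the path at B3LYP-D3(BJ)/def2-SVP in the gas phase. With the dispersion term left out the calculation has a 9.1 kcal/mol reaction energy in electronic energy between the minima at the two ends of the path at B3LYP/def2-SVP//B3LYP-D3(BJ)/def2-SVP in the gas phase. The last entry for this step is a 15.5 kcal/mol reaction energy in electronic energy between the minima at the two ends of the path at ωB97M-V/def2-TZVP//B3LYP-D3(BJ)/def2-SVP in the gas phase.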